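Notes to self, forecast first. The forecaster had the two structures, the bonds that change, the level and the medium; it had no number of the calculation. The step as drawn: `Br[c:9]1o[cH:6][cH:3][cH:8]1.O=C/[CH:5]=[CH:7]/c1ccco1>>O=C[C@H:5]1[C@@:9]2(Br)O[C@H:6]([CH:3]=[CH:8]2)[C@@H:7]1c1ccco1`. The step drawn here, read from left to right, is a Diels-Alder reaction. Partner A is `Br[c:9]1[cH:8][cH:3][cH:6]o1`, which bears C3, C6, C8 and C9, and partner B is `O=C/[CH:5]=[CH:7]/c1ccco1`, which bears C5 and C7.

Reading the structures: in partner A, C9 carries the bromine and C6 carries hydrogen, and both are bonded to the ring oxygen. In partner B, C5 carries the formyl group and C7 carries the furyl ring. C9-C5 and C6-C7 form. C8-C3 rises to a double bond. C9-C8 drops to a single bond, as do C3-C6 and C5-C7. The product is a six-membered carbon ring bridged by that oxygen between C9 and C6, with the bromine still on C9.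

The forecaster reasoned that the aldehyde group on C5 pulled electron density out of the alkene. It reasoned that C7 would then be the more electron-poor and more reactive end. The furyl group on C7 should soften that a little and should not reverse it. On the diene side, C6 was thought to be the bare terminus. The bromine on C9 was expected to raise the electron density of its carbon slightly, which is probably mistaken, as bromine withdraws inductively from the carbon that bears it. The forecaster concluded that C6-C7 should join the bare terminus to the most electrophilic alkene carbon, and that it would be formed to a good extent at the transition state. C9-C5 would join two substituted carbons and should trail clearly behind. The forecaster expected the C6-C7 distance to be close to that of a partly formed bond and the C9-C5 distance to be a good deal longer. It judged the transition state to be central overall. The forecaster reasoned that the barrier would carry two costs: the furan ring would give up part of its stabilization, and two molecules would become one.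

Now the calculation. The energies first: here the level is ωB97M-V/def2-TZVP//B3LYP-D3(BJ)/def2-SVP in the gas phase, energies are told in free energy (harmonic, 1 atm) and a barrier is measured from the separated molecules, save where something else is named. The calculation opens with a barrier of 20.5 kcal/mol in electronic energy above the separated molecules at B3LYP-D3(BJ)/def2-SVP in the gas phase. Then, level after level on the same structures (the saddle point and the minima on both sides, from B3LYP-D3(BJ)/def2-SVP), the barrier in free energy (harmonic, 1 atm) above the separated molecules in the gas phase reads 34.5 kcal/mol at B3LYP-D3(BJ)/def2-SVP, 38.9 kcal/mol at B3LYP-D3(BJ)/def2-TZVP, 33.5 kcal/mol at M06-2X/6-31G(d), 34.2 kcal/mol at PBE0-D3(BJ)/def2-TZVP and 35.9 kcal/mol at ωB97M-V/def2-TZVP. The blind forecast of 32.0 kcal/mol for the barrier in free energy (harmonic, 1 atm) above the separated molecules at ωB97M-V/def2-TZVP//B3LYP-D3(BJ)/def2-SVP in the gas phase was 3.9 kcal/mol too low. For the step as a whole the calculation has a reaction energy of 6.8 kcal/mol in free energy (harmonic, 1 atm) between the separate, relaxed molecules of the two sides at ωB97M-V/def2-TZVP//B3LYP-D3(BJ)/def2-SVP in the gas phase.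

Next the saddle point. The path has a single stage. It is the exo saddle point, with the formyl group s-cis to the reacting double bond beside it, and with a single imaginary frequency of 521i cm-1. Of the stretching of the two forming bonds in the imaginary mode, C6-C7 makes up 70%. The optimised structure has C9-C5 at 2.26 Å at the transition state. The forecast of 2.55 Å for C9-C5 was 0.29 Å too long. For the other new bond it has C6-C7 at 1.97 Å. The forecast of 2.12 Å for C6-C7 was 0.15 Å too long, which counts as a hit. The path finishes with C9-C5 at 1.58 Å at the product end of the path and C6-C7 at 1.58 Å.

Reaching this geometry has a price, and the electronic distortion energy of partner B at B3LYP-D3(BJ)/def2-SVP in the gas phase, 17.8 kcal/mol, is smaller than that of partner A, 24.3 kcal/mol. Set against that is an electronic interaction energy of -21.7 kcal/mol between the two distorted partners at the transition state at B3LYP-D3(BJ)/def2-SVP in the gas phase.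

Last, the bond orders: the charges are IAO charges and the bond orders are of Wiberg's kind, in the IAO basis, at B3LYP-D3(BJ)/def2-SVP. The bond order of C6-C7 at the transition state, 0.51, is larger than that of C9-C5, 0.36. In the ring of partner A the saddle point shows a C8-C3 bond order of 1.60 at the transition state, a C9-C8 bond order of 1.25 and a C3-C6 bond order of 1.21. Partner B shows a C5-C7 bond order of 1.29. C9-C5 has covered 39% of the way to its product bond order, and C6-C7 has covered 55% of the way to its product bond order. The two forming bonds have made 47% of their change in bond order on average. The blind forecast that the transition state would be central holds: this is a central transition state.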